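`CO[C:9](=[CH2:5])[N-:2][N+:4]#[C:8]C`

One bond has to be made, C8-C5, and none is broken outright in `CO[C:9](=[CH2:5])[N-:2][N+:4]#[C:8]C>>CO[C:9]1=[N:2][N:4]=[C:8](C)[CH2:5]1`; the other changes are changes of drawn bond order. The step drawn here, read from left to right, is a 1,5-electrocyclisation of an N-vinyl nitrile imine. The reactant is an open chain. C9 bears a methoxy group and the methylene end C5, to which it is doubly bonded, and is joined to N2. N2 carries the formal negative charge and N4 the formal positive charge, and N4 is triply bonded to C8, which bears a methyl group. The product is a neutral five-membered ring of C9, N2, N4, C8 and C5. The new C8-C5 bond links the methylene carbon to the methyl-bearing carbon. C9-C5 drops to a single bond, and N2-C9 rises to a double bond. C8-N4, drawn triple in the reactant, is drawn double in the product. Both levels are run on one set of geometries, from B3LYP-D3(BJ)/def2-SVP; by reaction energy is meant the difference between the reactant and the product, each at its lowest located minimum; all energies are electronic energies in the gas phase. This step's reaction energy reads -43.3 kcal/mol at B3LYP-D3(BJ)/def2-SVP and -54.6 kcal/mol at ωB97M-V/def2-TZVP; that is a shift of -11.3 kcal/mol. Among the 133 steps counted for this class, the median shift is -11.2 kcal/mol and eight of ten fall between -12.4 kcal/mol and -10.3 kcal/mol; this step, one of those counted, lies inside that span. On a further step of the class, the reaction energy at ωB97M-V/def2-TZVP is estimated as the one at B3LYP-D3(BJ)/def2-SVP less 11.2 kcal/mol, allowing 1.2 kcal/mol (how far the span above reaches from its median); that margin is on the change of level alone. For this step the rule yields -43.3 kcal/mol less 11.2 kcal/mol, that is -54.5 kcal/mol; the value computed at ωB97M-V/def2-TZVP is -54.6 kcal/mol, a gap of 0.1 kcal/mol, inside the margin.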